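The dimethoxymethyl member is `COC(OC)[C:3](/[CH:8]=[N:4]/C)=[C:2](C)[CH3:9]>>COC(OC)/[C:3](=[CH:8]/[NH:4]C)[C:2](C)=[CH2:9]`, and the cyclobutyl member is `C/[N:4]=[CH:8]/[C:3](C1CCC1)=[C:2](C)[CH3:9]>>C[NH:4]/[CH:8]=[C:3](/C1CCC1)[C:2](C)=[CH2:9]`. Taken from left to right as drawn, each of the two reactions is a [1,5] sigmatropic shift of hydrogen from a methyl group, cis to the imine carbon and facing the lone pair of nitrogen, to the nitrogen of a 1-azadiene, giving a dienamine.

Both members share the same working skeleton: N4 carries a methyl group and is double-bonded to C8, C8 is joined to C3, C3 is double-bonded to C2, and C2 carries C9 and a second methyl group. On the left-hand side of each reaction stands this imine, with H9 on the methyl carbon C9. On the right-hand side stands the dienamine, with the former H9 on N4 and C9 as a methylene end. H9-N4 forms. H9-C9 breaks. C9-C2 rises to a double bond, and so does C3-C8. C2-C3 drops to a single bond, and so does C8-N4.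

The changed group stands on C3. In the dimethoxymethyl member it is a carbon bearing two methoxy groups and one hydrogen. The cyclobutyl group is a ring of four carbons. On both sides of each reaction the group is bonded directly to C3, an atom whose bonds change. Between the group and N4 stand C3 and C8; between the group and C9 stand C3 and C2.

A difference of 1.0 kcal/mol or less is too close to call; above that, the lower reaction energy is the more negative or less positive one; the structures of reactants and products were optimised once, at B3LYP-D3(BJ)/def2-SVP, and their harmonic frequencies come from that level too; neither the level nor the medium changes: each number is a reaction energy at B3LYP-D3(BJ)/def2-SVP in the gas phase; one definition serves both members: right-hand side less left-hand side, taken between the reactant and the product, each at its lowest located minimum; in the free energies the temperature is 298.15 K and each molecule is an ideal gas at 1 atm.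

In electronic energy the reaction energy of the dimethoxymethyl member is 0.7 kcal/mol and that of the cyclobutyl member 1.5 kcal/mol: too close to call, the difference being 0.8 kcal/mol.

In free energy the dimethoxymethyl member shows a reaction energy of 2.5 kcal/mol, the cyclobutyl member one of 3.8 kcal/mol: the dimethoxymethyl member is lower in reaction energy by 1.3 kcal/mol.

On paper, the cyclobutyl member's reaction forwards and the dimethoxymethyl member's backwards add up to an exchange, whose energy is the cyclobutyl member's reaction energy less the dimethoxymethyl member's.

The dimethoxymethyl member's reaction energy shifts by +1.8 kcal/mol between electronic energy and free energy; the cyclobutyl member's shifts by +2.3 kcal/mol; the difference was +0.8 kcal/mol and becomes +1.3 kcal/mol: a change of 0.5 kcal/mol.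

From 120 reactions of this class 146 pairs were formed and counted: one reaction energy shifts by 1.1 kcal/mol and a pair's difference by 0.5 kcal/mol (median sizes); in eight pairs out of ten the difference changes by 0.9 kcal/mol at most; of 95 pairs with a lower member in electronic energy, that member is still the lower in free energy in 80, the other one in none, and the call is too close in 15; the pairs counted for the class include this pair.

On a further pair from this class, the difference in electronic energy serves as the estimate in free energy, to within 0.9 kcal/mol eight times out of ten; of the 95 ranked pairs the ranking survives in 80; for a single reaction energy the median shift is 1.1 kcal/mol: at least twice a difference's 0.5 kcal/mol; whether the harmonic treatment is right in itself, these counts do not say.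

For this pair the rule is off by 0.5 kcal/mol, a miss within the 0.9 kcal/mol that covers eight pairs in ten; the call is too close in electronic energy; in free energy the lower reaction energy belongs to the dimethoxymethyl member.

How often such an estimate holds was counted on some computed cases of the class; for further cases it may hold less often.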